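`CO[C:5](C)=[C:2]=O.CCOC[CH:8]=[O:6]`

Let us start with the one position that varies: the group on the methylene carbon next to the aldehyde carbon C8. We try four groups there, namely ethoxy, difluoromethyl, methoxycarbonyloxy and fluoro. On the board that makes four aldehydes: `CCOCC=O`, `O=CCC(F)F`, `COC(=O)OCC=O` and `O=CCF`. Each of them meets the same ketene, `COC(C)=C=O`. We write out the ethoxy member with its labels, and the other three carry the same numbers on the reacting atoms: `CO[C:5](C)=[C:2]=O.CCOC[CH:8]=[O:6]>>CCOC[C@H:8]1[C@:5](C)(OC)[C:2](=O)[O:6]1`.

What do all four share? In the ketene, C2 is the carbon that carries the doubly bonded oxygen, and C5 carries the methyl and the methoxy group. In the aldehyde, C8 is the carbonyl carbon and O6 its oxygen. Two bonds form, C5-C8 and C2-O6. C5-C2 drops to a single bond, and C8-O6 drops to a single bond. The product of the ethoxy member, `CCOC[C@@H]1OC(=O)[C@@]1(C)OC`, holds a ring of four atoms, three carbons and one oxygen, and the other members close the same ring.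

Now, what differs? The varied group stays outside the ring in all four products, and a methylene carbon stands between it and C8. No varied group is attached directly to a reacting atom. As drawn, the members fall into two pairs. Ethoxy and methoxycarbonyloxy reach the methylene carbon through an oxygen atom, and the second of these also carries a carbonyl group of its own. Fluoro and difluoromethyl both bring fluorine: the fluoro group puts one fluorine directly on the methylene carbon, and the difluoromethyl group puts a further carbon there, with two fluorines on it.

So we have two questions for the board. How high are the barriers, and which other quantity changes from member to member along with them?

For everything that comes next, barriers are counted from the separated molecules; unless something else is named they are given in electronic energy, in the gas phase, at ωB97M-V/def2-TZVP//B3LYP-D3(BJ)/def2-SVP. We set the members side by side in neighbouring pairs. The barrier in electronic energy above the separated molecules at ωB97M-V/def2-TZVP//B3LYP-D3(BJ)/def2-SVP in the gas phase for the ethoxy member, 16.0 kcal/mol, and that for the difluoromethyl member, 15.1 kcal/mol, are about the same. For the second pair, the barrier in electronic energy above the separated molecules at ωB97M-V/def2-TZVP//B3LYP-D3(BJ)/def2-SVP in the gas phase for the methoxycarbonyloxy member, 14.8 kcal/mol, and that for the fluoro member, 14.8 kcal/mol, are about the same. Across all four, the calculation gives a range of 1.2 kcal/mol between the lowest and the highest value of the barrier in electronic energy above the separated molecules at ωB97M-V/def2-TZVP//B3LYP-D3(BJ)/def2-SVP in the gas phase in the series.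

We take one quantity at a time, beginning with the overall energy of the step. All four members close the same ring from the same ketene. What does each one give for the reaction energy? In rising order of the reaction energy in electronic energy between the separate, relaxed molecules of the two sides at ωB97M-V/def2-TZVP//B3LYP-D3(BJ)/def2-SVP in the gas phase: the fluoro member, -44.3 kcal/mol, and the difluoromethyl member, -44.1 kcal/mol, and the methoxycarbonyloxy member, -44.0 kcal/mol, and the ethoxy member, -43.5 kcal/mol, about the same.

Now we move to the saddle point itself, and we need one more convention on the board: by bond order is meant the Wiberg bond order in the IAO basis, by charge the IAO charge, at B3LYP-D3(BJ)/def2-SVP. Where on the path does the saddle point stand? The transition state is early in all four members. How far have the new bonds come there? For the two members with oxygen on the methylene carbon, the two forming bonds have made 28% of their change in bond order on average at the transition state of the ethoxy member, and the two forming bonds have made 28% of their change in bond order on average at the transition state of the methoxycarbonyloxy member. For the two with fluorine, the two forming bonds have made 27% of their change in bond order on average at the transition state of the difluoromethyl member, and the two forming bonds have made 26% of their change in bond order on average at the transition state of the fluoro member.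

How evenly do the two new bonds share that change? In rising order of the synchronicity at the transition state: the ethoxy member, 0.73; the difluoromethyl member, 0.96, and the fluoro member, 0.96, and the methoxycarbonyloxy member, 0.97, about the same. We look at two members singly here. At the transition state of the difluoromethyl member, C2-O6 and C5-C8 are about equally far along, and C5-C8 and C2-O6 are about equally far along at the transition state of the fluoro member.

That leaves the charges. C5 is the ketene carbon that bonds to C8, and O6 is the aldehyde oxygen that bonds to C2. What does the ketene carbon carry in each member? In rising order of the charge on C5 at the transition state: the ethoxy member, 0.04 e; the difluoromethyl member, 0.07 e, and the fluoro member, 0.07 e, and the methoxycarbonyloxy member, 0.07 e, about the same. And the aldehyde oxygen? In rising order of the charge on O6 at the transition state: the fluoro member, -0.46 e, and the methoxycarbonyloxy member, -0.45 e, and the difluoromethyl member, -0.44 e, about the same; the ethoxy member, -0.38 e.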